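We begin at the reactant end of the path, with two molecules on the board, `CN=C=NC` and `O=C(O)c1cccc([N+](=O)[O-])c1`. The step we want to follow is `CN=[C:8]=[N:2]C.O=[N+]([O-])c1cccc([C:3](=[O:5])[OH:4])c1>>C/N=[C:8](/[NH:2]C)[O:5][C:3](c1cccc([N+](=O)[O-])c1)=[O:4]`. The step drawn here, read from left to right, is an addition of a carboxylic acid to a carbodiimide over a ring of six, giving the O-acylisourea.

Let us read the drawing slowly. In the carbodiimide, C8 is the central carbon, drawn with a double bond to N2 and a double bond to a second nitrogen, and each nitrogen carries a methyl group. In the acid, a benzene ring bears a nitro group and a carboxylic acid group. Atom C3 of that acid group carries O5, drawn double, and O4, drawn single and holding H4.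

Now the bookkeeping. H4 has to leave O4 and go to N2, and O5 has to attach to C8. As drawn, N2-H4 forms, C8-O5 forms and O4-H4 breaks, so two bonds form and one breaks. The drawing asks for more: C3-O4 rises to a double bond, O5-C3 drops to a single bond, and N2-C8 drops to a single bond as well. In the drawn product, N2 holds a hydrogen and a methyl group, and the other nitrogen keeps its double bond to C8.

Two things stay open on the board: the place of the transition state on the path, and the order in which these bonds change. We need our conventions for the numbers. Unless something else is named, an energy here is an electronic energy at B3LYP-D3(BJ)/def2-SVP in the gas phase, and a barrier is counted from the complex of the two partners. Bond orders are Wiberg bond orders in the IAO basis and charges are IAO charges.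

We mark H4 with its neighbours N2 and O4, and also the pair C8 and O5. 4% into the stretch of the path in which the bonds change, the electronic energy at B3LYP-D3(BJ)/def2-SVP in the gas phase stands at 5.4 kcal/mol above the complex of the two partners; N2-H4 is 1.60 Å long (bond order 0.20), C8-O5 is 2.43 Å long (0.04), O4-H4 is 1.02 Å long (0.65).

Where does the transition state lie? The transition state lies at 31% of the stretch of the path in which the bonds change. The calculation finds a barrier in electronic energy above the complex of the two partners at B3LYP-D3(BJ)/def2-SVP in the gas phase that comes to 13.2 kcal/mol. Beside it we write a barrier in electronic energy above the complex of the two partners at ωB97M-V/def2-TZVP//B3LYP-D3(BJ)/def2-SVP in the gas phase that comes to 14.6 kcal/mol.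

And how far have the three bonds come at that saddle point? The three forming and breaking bonds have made 52% of their change in bond order at the transition state, on average: by that measure (under 40% early, over 60% late) it is central; where it lies on the way, in per cent of the stretch, is another measure.

Do the bonds change together or one after the other? Along the path O4-H4 changes before C8-O5. Along the path O4-H4 and N2-H4 change together, and along the path C8-O5 lags behind N2-H4. The path runs in one stage.

Now we read N2-H4, C8-O5 and O4-H4 once more. 98% into the stretch of the path in which the bonds change, the electronic energy at B3LYP-D3(BJ)/def2-SVP in the gas phase stands at 0.9 kcal/mol above the complex of the two partners; N2-H4 is 1.02 Å long (bond order 0.82), C8-O5 is 1.47 Å long (0.84), O4-H4 is 1.73 Å long (0.08). The point at 98% of that stretch is not the path's end: its energy stands 6.4 kcal/mol above the minimum at the product end of the path. The step has a reaction energy of -5.5 kcal/mol in electronic energy between the minima at the two ends of the path at B3LYP-D3(BJ)/def2-SVP in the gas phase.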